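In `C/[CH:9]=[CH:7]/[CH2:2][O:1][c:10]1cc[c:11](-c2ccco2)[cH:3][cH:8]1` a methyl group stands on C9, the outer end of the C7-C9 double bond. C2 is a methylene end joined to O1, and O1 links this chain to the ring at C10. C8 is a ring carbon next to C10 and carries a hydrogen, and a furyl ring sits on C11, opposite C10 in the ring.

The step as drawn is `C/[CH:9]=[CH:7]/[CH2:2][O:1][c:10]1cc[c:11](-c2ccco2)[cH:3][cH:8]1>>C[C@@H:9]([CH:7]=[CH2:2])[C@H:8]1[C:10](=[O:1])C=C[C:11](c2ccco2)=[CH:3]1`. As drawn, from left to right, this step is a Claisen-type [3,3]-sigmatropic rearrangement of an allyl vinyl or allyl aryl ether, sulfide or amine.

C8-C9 forms and O1-C2 breaks. C10-O1 rises to a double bond, C2-C7 rises to a double bond, C7-C9 drops to a single bond, and C3-C11 rises to a double bond. The six-atom ring of the transition state has the boat shape.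

How high should the climb be? The forecaster reasoned that losing the ring's aromatic character would be the main cost. It expected the methyl group on C9 and the boat shape to add to that cost. It thought the furyl ring on C11 could not make up for the loss.

And where should the step end? The forecaster argued that a carbonyl group and a new carbon-carbon bond should roughly offset the lost ring stabilization. It expected the conjugation with the furyl ring to tip the balance slightly downhill.

What does the calculation give for the climb? Unless something else is named, an energy here is an electronic energy at ωB97M-V/def2-TZVP on geometries from B3LYP-D3(BJ)/def2-SVP in the gas phase and a barrier is counted from the reactant at its lowest located minimum. The step carries a 42.7 kcal/mol barrier at ωB97M-V/def2-TZVP//B3LYP-D3(BJ)/def2-SVP in the gas phase, in electronic energy, above the reactant at its lowest located minimum. The blind forecast of 36.0 kcal/mol for the barrier in electronic energy above the reactant at its lowest located minimum at ωB97M-V/def2-TZVP//B3LYP-D3(BJ)/def2-SVP in the gas phase was 6.7 kcal/mol too low.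

Which kind of energy is meant? Next comes a 40.6 kcal/mol barrier at ωB97M-V/def2-TZVP//B3LYP-D3(BJ)/def2-SVP in the gas phase, in electronic energy with zero-point energy, above the reactant at its lowest located minimum. The enthalpy of activation is the enthalpy of the saddle point minus that of the reactant. For this step the calculation reports a 40.4 kcal/mol barrier at ωB97M-V/def2-TZVP//B3LYP-D3(BJ)/def2-SVP in the gas phase, in enthalpy, above the reactant at its lowest located minimum. Free energy enters with a 41.6 kcal/mol barrier at ωB97M-V/def2-TZVP//B3LYP-D3(BJ)/def2-SVP in the gas phase, in free energy (harmonic, 1 atm), above the reactant at its lowest located minimum. At the other standard state stands a 41.6 kcal/mol barrier at ωB97M-V/def2-TZVP//B3LYP-D3(BJ)/def2-SVP in the gas phase, in free energy (harmonic, 1 M), above the reactant at its lowest located minimum. Treating the low modes differently brings a 41.2 kcal/mol barrier at ωB97M-V/def2-TZVP//B3LYP-D3(BJ)/def2-SVP in the gas phase, in free energy (low modes after Grimme, 1 atm), above the reactant at its lowest located minimum. Its partner at the other standard state is a 41.2 kcal/mol barrier at ωB97M-V/def2-TZVP//B3LYP-D3(BJ)/def2-SVP in the gas phase, in free energy (low modes after Grimme, 1 M), above the reactant at its lowest located minimum.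

From where is the climb counted? The minimum at the reactant end of the path is a starting point of its own. From there the step shows a 42.3 kcal/mol barrier at ωB97M-V/def2-TZVP//B3LYP-D3(BJ)/def2-SVP in the gas phase, in electronic energy, above the minimum at the reactant end of the path.

Where does the step lead? The product `C=C[C@H](C)[C@@H]1C=C(c2ccco2)C=CC1=O` closes the path. The step has a reaction energy of 11.5 kcal/mol at ωB97M-V/def2-TZVP//B3LYP-D3(BJ)/def2-SVP in the gas phase, in electronic energy, between the minima at the two ends of the path. The calculation gives a reaction energy of 13.7 kcal/mol at B3LYP-D3(BJ)/def2-SVP in the gas phase, in electronic energy, between the minima at the two ends of the path. The path shows a reaction energy of 10.8 kcal/mol at ωB97M-V/def2-TZVP//B3LYP-D3(BJ)/def2-SVP in the gas phase, in electronic energy, between the reactant and the product, each at its lowest located minimum. The blind forecast of -4.0 kcal/mol for the reaction energy in electronic energy between the reactant and the product, each at its lowest located minimum at ωB97M-V/def2-TZVP//B3LYP-D3(BJ)/def2-SVP in the gas phase was 14.8 kcal/mol too low.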